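`C[C:6](=[O:2])[N:8](c1cccc([N+](=O)[O-])c1)[SiH3:3]>>C/[C:6]([O:2][SiH3:3])=[N:8]\c1cccc([N+](=O)[O-])c1`

`CC[N:8]([SiH3:3])[C:6](C)=[O:2]>>CC/[N:8]=[C:6](\C)[O:2][SiH3:3]`

Taken from left to right as drawn, the one reaction is a 1,3-shift of a silyl group from nitrogen to oxygen and so is the other.

The 3-nitrophenyl member and the ethyl member are built on the same frame: a carbon, C6, that carries a methyl group and is bonded to O2 and to N8. On the left-hand side of each reaction stands one molecule, with the silicon atom Si3 on N8 and O2 as a carbonyl oxygen. On the right-hand side stands one molecule of the same atoms, an isomer, with Si3 on O2. The right-hand side has the bond Si3-O2, which the left-hand side lacks, and Si3-N8 is gone. C6-O2 drops to a single bond and N8-C6 rises to a double bond. The one group that is changed is the substituent on N8: the 3-nitrophenyl member has a benzene ring there that carries a nitro group, and the ethyl member has an ethyl group. On both sides of each reaction this group stands directly on N8, an atom whose bonds change. The nitro group sits further off, with one ring carbon between its own ring carbon and the ring carbon bonded to N8.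

Reaction energies are ranked with their signs, the more negative being the lower, and not ranked at 1.0 kcal/mol or less apart; what is compared throughout is the reaction energy at B3LYP-D3(BJ)/def2-SVP in the gas phase; reactants and products keep the structures optimised at B3LYP-D3(BJ)/def2-SVP, where their harmonic frequencies are computed as well; for both members the reaction energy is taken between the reactant and the product, each at its lowest located minimum, right-hand side less left-hand side; the zero-point-corrected energy of a molecule is its electronic energy together with what its harmonic vibrations hold at absolute zero.

In electronic energy, 1.4 kcal/mol is computed as the reaction energy of the 3-nitrophenyl member, 5.8 kcal/mol as that of the ethyl member; the two differ by 4.4 kcal/mol, with the 3-nitrophenyl member the lower.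

In the zero-point-corrected energy the reaction energy of the 3-nitrophenyl member is 1.4 kcal/mol and that of the ethyl member 5.5 kcal/mol, so that the 3-nitrophenyl member lies 4.1 kcal/mol lower.

Subtracting the 3-nitrophenyl member's reaction energy from the ethyl member's gives the energy of a formal exchange: the ethyl member's reaction forwards, the 3-nitrophenyl member's backwards.

The step from electronic energy to the zero-point-corrected energy changes the reaction energy of the 3-nitrophenyl member by 0.0 kcal/mol and that of the ethyl member by -0.3 kcal/mol; with its sign, the difference is +4.4 kcal/mol before and +4.1 kcal/mol after the change, 0.3 kcal/mol apart.

The count for this class covers 216 pairs built from 160 reactions: a reaction energy shifts by 0.4 kcal/mol in the median, a difference by 0.2 kcal/mol (sizes only); eight in ten differences change by 0.3 kcal/mol at most; a lower member can be named in electronic energy in 95 pairs: in the zero-point-corrected energy the same member is lower in 87, the other in none, and the call is too close in 8; this pair is part of that count.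

In the case of one more pair from this class, no correction is applied: the difference in electronic energy is taken over in the zero-point-corrected energy, and eight times out of ten that misses by 0.3 kcal/mol or less; in 87 of the 95 ranked pairs the lower member stays the same; for a single reaction energy the median shift is 0.4 kcal/mol, two times the difference's 0.2 kcal/mol or more; agreement between the two settings is counted; the accuracy of the harmonic treatment is a separate matter.

In this pair the difference changes by 0.3 kcal/mol, within the rule's 0.3 kcal/mol; and the 3-nitrophenyl member keeps the lower reaction energy from electronic energy to the zero-point-corrected energy.

How often such an estimate holds was counted on some computed cases of the class; for further cases it may hold less often.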